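Start with the rings. Compound P, `[n:8]1(-[c:2]2[cH:10]ccc3[c:9]2[cH:6]ccc3)[c:3]([NH:1]c2cccc3c2cccc3)ns[c:4]1=[O:7]`, is built on a five-membered ring holding N8, C3, C4, a sulfur and a second nitrogen. N8 is bonded to C2 of a naphthalene, and C3 reaches a second naphthalene through an amino link. Compound Q, `N(c1ncc2[c:14]([n:11]1)[n:17]([c:18](=O)n2Cc1c(cccc1)OC)-[c:15]1[c:12](ccc[cH:13]1)OC)C1CC1`, is built on a five-membered ring holding N17, C14 and C18, fused to a six-membered ring with two nitrogens, one of them N11. N17 is bonded to C15 of a benzene ring.

What is alike at the moving part: each time a nitrogen of the five-membered ring is bonded to an aromatic carbon, and each end of that bond has two ring neighbours to carry past the other end. The step, each time, is a biaryl-type turn through the plane. What differs there is the partner on each side: a naphthalene in compound P against a single benzene ring in compound Q, and a lone five-membered ring in compound P against a fused pair in compound Q. Behind both geometries and energies stands OrbMol v2, which is a neural network potential.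

Compound P first, and the four flanking atoms come before any energy. Around N8-C2 of compound P, C9 belongs to a fused ring, C10 bears a hydrogen, C3 bears a nitrogen substituent and C4 bears a carbonyl oxygen. At the saddle point C3 of compound P faces C10 and C4 faces C9. The angle between the two ring planes of compound P is about 75° in the form it leaves, 7° at the saddle and about 75° in the form it reaches. Now the contacts along the two edges. On the edge where C3 of compound P faces C10, the closest contact at the transition state is N1···H10 at 2.10 Å. Where C4 of compound P passes C9, O7···H6 closes to 2.01 Å at the saddle point. Then the bond itself and one angle at N8 go in my notes. N8-C2 of compound P reads 1.46 Å at the saddle point, against 1.43 Å in the form it leaves and 1.43 Å in the form it reaches. The angle C4-N8-C2 of compound P is 121° in the form it leaves, 127° in the transition structure and 122° in the form it reaches. The measure is gas-phase electronic energy, from the first minimum. A 30.8 kcal/mol barrier for compound P is what the turn costs. A single starting conformer stands behind each barrier. The end of compound P lies at 0.1 kcal/mol against the start, which counts as level. The potential was trained to match ωB97M-V in def2-TZVPD.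

Compound Q gets the same walk round its four flanking atoms. Around N17-C15 of compound Q, C18 bears a carbonyl oxygen, C14 belongs to a fused ring, C13 bears a hydrogen and C12 bears a methoxy group. Going through the plane brings C14 of compound Q past C13 and C18 past C12. The twist about N17-C15 of compound Q moves from about 70° through 1° at the transition state to about 70°. Where C14 of compound Q passes C13, N11···H13 closes to 1.97 Å in the transition structure. The turn in this molecule crosses a saddle point 19.1 kcal/mol above the start for compound Q. Each molecule has a single computed saddle point here, and others may exist. The end of compound Q lies at 0.8 kcal/mol against the start, which counts as level. The molecules differ in more than the groups next to the axis. Away from the moving bond, compound Q also carries a methoxybenzyl group on the other nitrogen of its five-membered ring and a cyclopropylamino group on its six-membered ring, while compound P brings its second naphthalene. Which of the two tops sits higher? Compound P has the higher barrier, 11.7 kcal/mol above that of compound Q.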